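Groups at the reacting atoms, straight off the drawing: `O=C(C(F)(F)F)[C:3]1=[CH:1][CH2:6][C:7](=[O:2])[CH2:8]1>>[O+:2]#[C-:7].O=C(C(F)(F)F)[C:3]([CH:1]=[CH2:6])=[CH2:8]`. The step drawn here, read from left to right, is a cheletropic loss of carbon monoxide from a cyclic ketone to a diene. The left side is a single molecule, a five-membered cyclic ketone that also has one carbon-carbon double bond in the ring. C7 is the ring's carbonyl carbon, with O2 on it, and its two ring neighbours are the methylene carbons C6 and C8. C6 is bonded to C1, a ring carbon with one hydrogen, and C8 is bonded to C3. C1-C3 is the ring double bond. C3 has no hydrogen; its third substituent is a carbonyl group that carries a trifluoromethyl group. The right side has two molecules. One is carbon monoxide, made of C7 and O2, drawn with a positive charge on O2 and a negative charge on C7. The other is an open-chain diene, with the carbon chain C8, C3, C1, C6 and a methylene carbon at each end. Two bonds break, C6-C7 and C8-C7. C6-C1 rises to a double bond, C3-C8 rises to a double bond, and C1-C3 drops to a single bond. C7-O2 is drawn double in the ketone and triple in carbon monoxide.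

By reaction energy is meant the difference between the separate, relaxed molecules of the two sides; the comparison is of electronic energies in the gas phase; only the level of the energy changes: the geometries are those of B3LYP-D3(BJ)/def2-SVP. This step's reaction energy reads 30.6 kcal/mol at B3LYP/def2-SVP and 33.7 kcal/mol at B3LYP-D3(BJ)/def2-SVP; the shift is +3.1 kcal/mol. Among the 454 steps counted for this class, the median shift is +3.7 kcal/mol, with eight of ten between +2.7 kcal/mol and +4.2 kcal/mol; among those counted, this step lies inside that span. With a further step of this class in hand, add 3.7 kcal/mol to the value at B3LYP/def2-SVP, and the result estimates its reaction energy at B3LYP-D3(BJ)/def2-SVP, usually to within 1.0 kcal/mol, as far as that span reaches from the median; the margin is on the shift between the two levels alone, not on how accurate either level is. Worked on this step, 30.6 kcal/mol plus 3.7 kcal/mol makes 34.3 kcal/mol, where B3LYP-D3(BJ)/def2-SVP gives 33.7 kcal/mol; the difference, 0.6 kcal/mol, is inside the margin.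

How often such an estimate holds was counted on some computed cases of the class; for further cases it may hold less often.

On the same geometries the more reliable ωB97M-V/def2-TZVP gives this step a reaction energy of +28.3 kcal/mol.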